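In the reactant `CN(C)[C:2](=O)[CH-:8][N+:1](C)(C)[CH2:9][CH:5]=[CH2:3]`, C8 bears a formal negative charge and links the carbonyl carbon C2 of a dimethylamide group to N1. N1 bears a formal positive charge, two methyl groups and an allyl group attached through its methylene carbon C9; C9 is bonded to C5, and a double bond joins C5 to the terminal methylene carbon C3. On the other side of the step stands `CN(C)[C:2](=O)[C@H:8]([CH2:3][CH:5]=[CH2:9])[N:1](C)C`. The step drawn here, read from left to right, is a [2,3]-sigmatropic rearrangement of an allylic sulfonium or ammonium ylide. C8 in the neutral amide on the product side bears a dimethylamino group, through N1, and an allyl group. The new bond on the product side is C3-C8, and the allyl group is attached there through C3, the terminal alkene carbon of the reactant. C9-N1 is lost, and C9 is the terminal methylene carbon of the product. C3-C5 drops to a single bond, and C5-C9 rises to a double bond. The formal charges on N1 and C8 are gone. With hydrogen, C2, N1 and C3 as four different substituents, C8 is a stereocentre in the product, and the drawing specifies its configuration. Each reaction energy is taken between the reactant and the product, each at its lowest located minimum; all energies are electronic energies in the gas phase; one set of geometries, optimised at B3LYP-D3(BJ)/def2-SVP, serves both levels. For this step the calculation gives a reaction energy of -40.1 kcal/mol at B3LYP-D3(BJ)/def2-SVP and of -38.5 kcal/mol at B3LYP-D3(BJ)/def2-TZVP; that is a shift of +1.6 kcal/mol. Among the 43 steps counted for this class, the shift has a median of +5.6 kcal/mol, eight of ten from +1.6 kcal/mol to +6.2 kcal/mol; among those counted, this step lies at the lower end of that span. Given a further step of the class, the reaction energy at B3LYP-D3(BJ)/def2-TZVP is estimated as the one at B3LYP-D3(BJ)/def2-SVP plus 5.6 kcal/mol; 4.0 kcal/mol is the margin, that span's farthest reach from its median; the margin is on the shift between the two levels alone, not on how accurate either level is. On this step: -40.1 kcal/mol plus 5.6 kcal/mol gives -34.5 kcal/mol, where B3LYP-D3(BJ)/def2-TZVP gives -38.5 kcal/mol, a gap of 4.0 kcal/mol, inside the margin.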